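On seeing the two structures, the forecaster thought at once of matching their reactive ends. The reaction as drawn is `O=C1CC[N+:3](=[CH2:4])[N-:5]1.CC(=O)N(C)[CH:2]=[CH2:6]>>CC(=O)N(C)[C@H:2]1[N:5]2C(=O)CC[N:3]2[CH2:4][CH2:6]1`. As drawn, from left to right, this step is a 1,3-dipolar cycloaddition of an azomethine imine to an alkene. Partner A is `[CH2:4]=[N+:3]1CCC(=O)[N-:5]1`, which bears N3, C4 and N5, and partner B is `[CH2:6]=[CH:2]N(C)C(C)=O`, which bears C2 and C6. Partner A is built on a ring of five atoms that holds a carbonyl group. In that ring N3 and N5 are neighbours, and C4 is a methylene end outside the ring, doubly bonded to N3. Partner B has a double bond between C2 and C6, and C2 bears a nitrogen with a methyl group and an acetyl group. Two bonds form, C4-C6 and N5-C2. C4-N3 drops to a single bond, and C6-C2 drops to a single bond.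

The forecaster reasoned that C4 was the electrophilic end of partner A, with the positive charge on the neighbouring N3. It reasoned that N5 was the negative, nucleophilic end. The forecaster argued that the acetamide nitrogen would donate into the double bond of partner B, and it expected C6 to be nucleophilic and C2 electrophilic. It concluded that C6 should reach toward C4 and that N5 should close onto C2. The forecaster expected the polarized dipole and the donor-substituted alkene to form the two new bonds to very different extents. It pictured C4-C6 as the bond driven by the main donor-acceptor interaction, and it pictured N5-C2 as trailing behind. The forecaster reasoned that such a well-matched pairing should react readily, and it put a figure on the barrier above the pre-reaction complex. The forecaster inferred from the two distances that the transition state would sit before the midpoint of the path, and it called the transition state early.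

The calculation locates a saddle point with a single imaginary frequency of 368i cm-1, and the path runs in one stage. The optimised structure has a C4-C6 distance of 2.05 Å at the transition state; the forecast of 2.12 Å for C4-C6 turned out 0.07 Å too long, which counts as a hit. As a reference for that bond, the path closes with a C4-C6 distance of 1.54 Å at the product end of the path. The other new bond is N5-C2, and here the saddle point has an N5-C2 distance of 2.54 Å at the transition state. The forecast of 2.55 Å for N5-C2 turned out 0.01 Å too long, which counts as a hit. Its reference is an N5-C2 distance of 1.46 Å at the product end of the path.

A second view comes from the electrons: bond orders are Wiberg bond orders in the IAO basis and charges are IAO charges, at B3LYP-D3(BJ)/def2-SVP. The saddle point carries C4-C6 with a bond order of 0.47 at the transition state and N5-C2 with a bond order of 0.17. Set against the two ends of the path, C4-C6 has made 47% of its change in bond order, and N5-C2 has made 18% of its change in bond order. The two forming bonds have made 32% of their change in bond order on average, with a synchronicity of 0.56 at the transition state. The blind forecast that the transition state would be early holds: the transition state is early. As for the sequence, along the path C4-C6 changes before N5-C2. Of the stretching of the two forming bonds in the imaginary mode, C4-C6 makes up 91%. Beside the forming bonds, the saddle point has C4-N3 with a bond order of 1.34 at the transition state and C6-C2 with a bond order of 1.42.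

Energies come next, and unless the sentence names something else, read every energy as electronic energy at ωB97M-V/def2-TZVP on geometries from B3LYP-D3(BJ)/def2-SVP in the gas phase and every barrier as measured from the complex of the two partners. The frontier orbitals of the two molecules include the HOMO of partner B at -6.2 eV at B3LYP-D3(BJ)/def2-SVP and the LUMO of partner A at -1.7 eV at B3LYP-D3(BJ)/def2-SVP. The gap from the HOMO of partner B to the LUMO of partner A at B3LYP-D3(BJ)/def2-SVP, 4.5 eV, is smaller than the gap from the HOMO of partner A to the LUMO of partner B at B3LYP-D3(BJ)/def2-SVP, 5.9 eV. Charge passes between the two molecules on the way to the saddle point: partner B has given up 0.15 e of charge at the transition state, and partner A has taken up 0.15 e of charge at the transition state. Reaching that geometry costs each partner energy, and the electronic distortion energy of partner B at B3LYP-D3(BJ)/def2-SVP in the gas phase, 7.2 kcal/mol, is smaller than that of partner A, 15.1 kcal/mol. Against that cost stands an electronic interaction energy of -22.4 kcal/mol between the two distorted partners at the transition state at B3LYP-D3(BJ)/def2-SVP in the gas phase. Across the whole step the calculation has a -30.6 kcal/mol reaction energy in electronic energy between the minima at the two ends of the path at ωB97M-V/def2-TZVP//B3LYP-D3(BJ)/def2-SVP in the gas phase. For the climb itself, one set of structures, the saddle point and the minima on both sides as optimised at B3LYP-D3(BJ)/def2-SVP, gives a barrier in electronic energy above the complex of the two partners in the gas phase of 13.7 kcal/mol at B3LYP-D3(BJ)/def2-SVP, 13.2 kcal/mol at B3LYP-D3(BJ)/6-31G(d), 19.6 kcal/mol at M06-2X/def2-TZVP, 11.5 kcal/mol at PBE0-D3(BJ)/def2-SVP and 18.4 kcal/mol at ωB97M-V/def2-TZVP. The blind forecast of 12.0 kcal/mol for the barrier in electronic energy above the complex of the two partners at ωB97M-V/def2-TZVP//B3LYP-D3(BJ)/def2-SVP in the gas phase turned out 6.4 kcal/mol too low.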